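Let us start with what stands on the board, `O=[N+]([O-])[C:9]([CH2:1][CH2:2][CH:4]=[CH2:3])=[CH2:7]`. The nitro group sits on C9, and C9 carries a double bond to the methylene end C7. On its other side C9 is joined to the methylene C1, then comes the methylene C2, then the vinyl group made of C4 and the terminal C3. We have two alkene ends held apart by two saturated carbons, and the nitro group sits on an inner position of the chain of reacting atoms.

Now we draw the product, `O=[N+]([O-])[C:9](=[CH2:1])[CH2:7][CH2:3][CH:4]=[CH2:2]`. C3-C7 forms. C2-C1 breaks. C4-C2 rises to a double bond and C1-C9 rises to a double bond, while C3-C4 drops to a single bond and C9-C7 drops to a single bond. Wipe the labels away and both sides are the same molecule, `C=CCCC(=C)[N+](=O)[O-]`. At the transition state the reacting atoms form a ring of six, and the calculation finds it as a boat.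

What do we want to know? How high is the saddle point, and which number do we mean when we say that? How does the value depend on the kind of energy we quote, and on the place from which we count?

We need a convention at this point: energies are given in electronic energy at ωB97M-V/def2-TZVP//B3LYP-D3(BJ)/def2-SVP in the gas phase, unless something else is named, and a barrier is counted from the reactant at its lowest located minimum. On that footing the computed climb is a 41.9 kcal/mol barrier in electronic energy above the reactant at its lowest located minimum at ωB97M-V/def2-TZVP//B3LYP-D3(BJ)/def2-SVP in the gas phase.

We go through the kinds of energy one by one. Zero-point energy is the vibrational energy that a molecule keeps even in its lowest vibrational state. As for that correction, going from electronic energy to electronic energy with zero-point energy at B3LYP-D3(BJ)/def2-SVP in the gas phase lowers the barrier, counted from the reactant at its lowest located minimum, by 1.2 kcal/mol. With it we have a 40.7 kcal/mol barrier in electronic energy with zero-point energy above the reactant at its lowest located minimum at ωB97M-V/def2-TZVP//B3LYP-D3(BJ)/def2-SVP in the gas phase. Next comes the enthalpy, where going from electronic energy to enthalpy at B3LYP-D3(BJ)/def2-SVP in the gas phase lowers the barrier, counted from the reactant at its lowest located minimum, by 1.7 kcal/mol. In free energy we read a 41.4 kcal/mol barrier in free energy (harmonic, 1 atm) above the reactant at its lowest located minimum at ωB97M-V/def2-TZVP//B3LYP-D3(BJ)/def2-SVP in the gas phase. For the treatment of the low modes, going from electronic energy to free energy (low modes after Grimme, 1 atm) at B3LYP-D3(BJ)/def2-SVP in the gas phase moves the barrier, counted from the reactant at its lowest located minimum, by 0.6 kcal/mol, which counts as about the same.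

Then the starting point of the count. The path itself ends at a minimum on the reactant side, and from there the calculation has a 41.7 kcal/mol barrier in electronic energy above the minimum at the reactant end of the path at ωB97M-V/def2-TZVP//B3LYP-D3(BJ)/def2-SVP in the gas phase.

That leaves the standard state, and with it we write on the board a 41.3 kcal/mol barrier in free energy (low modes after Grimme, 1 M) above the reactant at its lowest located minimum at ωB97M-V/def2-TZVP//B3LYP-D3(BJ)/def2-SVP in the gas phase.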